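What happens to the bonds in `CS(=O)(=O)[N:1]=[S@@:2](C)[CH2:7][CH:6]=[CH2:8]>>CS(=O)(=O)[N:1]([CH2:8][CH:6]=[CH2:7])[S:2]C`, and what does the step come to in energy?

C8-N1 has to be made and C7-S2 has to be broken. The step drawn here, read from left to right, is a [2,3] rearrangement of an allyl sulfilimine to an N-allyl sulfenamide.

On the left stands one neutral molecule, the allyl sulfilimine. S2 is drawn as a stereocentre, and it holds N1 by a double bond and the allyl chain by C7, a methylene carbon. C8 is the terminal methylene carbon of that chain, joined to the central C6 by the drawn double bond. A methylsulfonyl group sits on N1, and a methyl group sits on S2.

On the right stands one neutral molecule as well, the N-allyl sulfenamide. N1 now carries the allyl chain through C8, and S2 has parted from that chain. C8-C6 drops to a single bond, and C6-C7 rises to a double bond. C7 is now the terminal methylene carbon of the chain. The nitrogen-sulfur bond is drawn double on the left and single on the right, and S2 is drawn on the right with no stereocentre. Read along the drawn chain N1, S2, C7, C6, C8, the new bond joins the two ends.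

A reaction energy here is the product side's energy less the reactant side's, taken between the reactant and the product, each at its lowest located minimum; the class is one in which one molecule becomes another; the geometries, the harmonic frequencies and the energies all come from one level, B3LYP-D3(BJ)/def2-SVP in the gas phase. This step has an electronic reaction energy of -23.5 kcal/mol; with zero-point energy it stands at -22.9 kcal/mol: a correction of +0.6 kcal/mol. Every vibration keeps some energy even at absolute zero, its zero-point energy, and the correction is the change of that energy; as many molecules leave as entered, and what changes is how stiff the vibrations are. Over 17,607 computed steps of every class in which one molecule becomes another (up to 26 non-hydrogen atoms), the corrections have 0.0 kcal/mol as their median, and four in five of them lie from -0.9 kcal/mol to +1.9 kcal/mol; without a class to go by, the rule by the count of molecules gives the estimate: the electronic reaction energy itself, with a margin of 1.9 kcal/mol. The 70 steps counted for this class have their median correction at +1.1 kcal/mol, and four in five of the corrections lie between +0.6 kcal/mol and +1.3 kcal/mol; the step told here stands at the lower end of that range. Knowing the class sharpens the estimate: add 1.1 kcal/mol to the electronic reaction energy of a further step to reach the one with zero-point energy, margin 0.5 kcal/mol, and at least four in five of the counted corrections lie that near the median; it is the correction's spread that the margin measures: how accurate the reaction energy is at this level is another matter. Here the rule by the count of molecules leaves -23.5 kcal/mol as it stands, and the calculation gives -22.9 kcal/mol: a gap of 0.6 kcal/mol, inside that rule's margin of 1.9 kcal/mol. By the class's median, -23.5 kcal/mol plus 1.1 kcal/mol, the estimate for this step is -22.4 kcal/mol: a gap of 0.5 kcal/mol to the computed -22.9 kcal/mol, inside the class's margin of 0.5 kcal/mol; on this step the class's rule is the closer of the two. Oxidised sulfur needs a larger basis than def2-SVP. On the same geometries the more reliable ωB97M-V/def2-TZVP gives this step an electronic reaction energy of -16.7 kcal/mol.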